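The question: for the step `C[C@H]1[C@H](C(F)(F)F)[C@@H:6]2[CH:7]=[CH:4][C@H:5]1[C:8](=O)[O:3]2>>O=[C:8]=[O:3].C[C@H]1[C@H](C(F)(F)F)[CH:6]=[CH:7][CH:4]=[CH:5]1`, how far has each breaking bond stretched at the saddle point, how high is the barrier, and what does the transition state look like?

The forecaster judged at first sight that the two bridging bonds would be unequal. The step drawn here, read from left to right, is a retro-Diels-Alder loss of carbon dioxide from the bicyclic adduct of a 2-pyrone and an alkene. The reactant has an all-carbon ring of six atoms, spanned by a bridge of two atoms. In that bridge C8 carries a carbonyl oxygen and is bonded to C5, while O3 is bonded to C6. The ring double bond lies between C7 and C4, the trifluoromethyl group stands on the ring carbon next to C6, and the methyl group stands on the ring carbon next to C5. C5-C8 and C6-O3 break. C5-C4 and C7-C6 each rise to a double bond, C4-C7 drops to a single bond, and O3-C8 rises to a double bond in carbon dioxide.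

The forecaster reasoned that the carbon-oxygen bond at C6 would be the weaker and more polar of the two. It reasoned that a bridgehead carbon next to a ring alkene would let go of an oxygen leaving group ahead of a carbon one. C6-O3 should therefore be stretched further than C5-C8 at the transition state. The forecaster thought that the trifluoromethyl group would pull electron density from C6 and would resist positive character there. That pull should soften the difference between the two bonds somewhat. The methyl group was thought to do little. Both bonds should stay clearly in the partly broken range, with C6-O3 noticeably longer than C5-C8.

The forecaster argued that the very stable carbon dioxide molecule would supply the driving force, and that the diene would add no special gain. It expected the barrier to sit above those of related extrusions with a more rewarding ring product. The forecaster judged its height from what a closed-shell concerted process in a rigid bicycle should need. The forecaster concluded that the transition state should be central because the bonds should be partly broken and the diene only partly conjugated.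

Begin with the carbon-carbon bridge bond. The optimised structure has a C5-C8 distance of 1.53 Å at the reactant end of the path and a C5-C8 distance of 1.78 Å at the transition state. The forecast of 2.15 Å for C5-C8 proved 0.37 Å too long.

On the oxygen side of the bridge, the calculation has a C6-O3 distance of 1.45 Å at the reactant end of the path and a C6-O3 distance of 2.19 Å at the transition state. The forecast of 2.30 Å for C6-O3 proved 0.11 Å too long, which counts as a hit.

The energies are the next matter, and for them the level is ωB97M-V/def2-TZVP//B3LYP-D3(BJ)/def2-SVP in the gas phase, the energies are given in electronic energy and a barrier is counted from the reactant at its lowest located minimum, unless something else is named. The path has a single stage. Between the two sides the calculation places a -0.9 kcal/mol reaction energy between the separate, relaxed molecules of the two sides, in electronic energy at ωB97M-V/def2-TZVP//B3LYP-D3(BJ)/def2-SVP in the gas phase. The climb to the saddle point is a barrier that comes to 39.1 kcal/mol above the reactant at its lowest located minimum, in electronic energy at ωB97M-V/def2-TZVP//B3LYP-D3(BJ)/def2-SVP in the gas phase. The blind forecast of 33.0 kcal/mol for the barrier in electronic energy above the reactant at its lowest located minimum at ωB97M-V/def2-TZVP//B3LYP-D3(BJ)/def2-SVP in the gas phase proved 6.1 kcal/mol too low.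

The look of the saddle point is the remaining question. The bond orders are of Wiberg's kind, in the IAO basis and the charges are IAO charges, at B3LYP-D3(BJ)/def2-SVP. The bond order of C5-C8 at the transition state, 0.60, is larger than that of C6-O3, 0.27. Within the ring the structure shows C5-C4 with a bond order of 1.27 at the transition state, C7-C6 with a bond order of 1.46 and C4-C7 with a bond order of 1.43. In the departing fragment stands O3-C8 with a bond order of 1.50. The charges on the bridge oxygen give O3 with a charge of -0.34 e at the reactant end of the path and O3 with a charge of -0.44 e at the transition state. At the other end of that bond stand C6 with a charge of 0.08 e at the reactant end of the path and C6 with a charge of 0.04 e at the transition state. C5-C8 has made 37% of its change in bond order, and C6-O3 has made 70% of its change in bond order. Along the path C5-C8 lags behind C6-O3. The two breaking bonds have made 53% of their change in bond order on average at the transition state. The blind forecast that the transition state would be central holds: the saddle point is central.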